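`COc1ccc([C@@H:4]2[N:8]=[C:1](OC)[CH2:2]2)cc1`

A: Begin with the substituents. C4 carries a methoxyphenyl group and one hydrogen, C1 carries a methoxy group, and C2 is a methylene joined to both C1 and C4. N8 is bonded to C4 and double-bonded to C1. The reactant is a four-membered ring. The step as drawn is `COc1ccc([C@@H:4]2[N:8]=[C:1](OC)[CH2:2]2)cc1>>COc1ccc(/[CH:4]=[N:8]/[C:1](OC)=[CH2:2])cc1`.

B: As drawn, from left to right, this step is a four-electron ring opening of a 1-azetine.

B: What has to change in the bonds?

A: C2-C4 breaks. C2-C1 rises to a double bond, N8-C4 rises to a double bond, and C1-N8 drops to a single bond. The product is an open chain that runs from the methylene end through C1 and N8 to C4, with the methoxy group on C1 and the methoxyphenyl group on C4. C4 is a drawn stereocentre in the reactant and a doubly bonded carbon in the product.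

B: How long is the breaking bond at the saddle point? Has the ring bond simply stretched there, or have its neighbours moved as well?

A: The optimised structures show C2-C4 measuring 1.57 Å at the reactant end of the path and C2-C4 measuring 2.15 Å at the transition state. For the neighbours we turn to bond orders. By bond order is meant the Wiberg bond order in the IAO basis, by charge the IAO charge, at B3LYP-D3(BJ)/def2-SVP. The saddle point carries C2-C4 with a bond order of 0.53 at the transition state, and C2-C4 has made 48% of its change in bond order.

B: And C2-C1, N8-C4 and C1-N8?

A: The same structure has C2-C1 with a bond order of 1.25, N8-C4 with a bond order of 1.24 and C1-N8 with a bond order of 1.49.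

B: Where does that place the transition state between reactant and product, and does the path break up into parts?

A: The transition state is central, and along the path the bonds change in one stage.

B: Does charge gather at either end of the breaking bond?

A: Take each end in turn. The calculation places -0.30 e on C2 at the reactant end of the path and -0.40 e on C2 at the transition state. The other end has 0.02 e on C4 at the reactant end of the path and 0.06 e on C4 at the transition state.

B: How high is the climb, then, and where does the step end?

A: First the convention: unless something else is named, an energy here is an electronic energy with zero-point energy at ωB97M-V/def2-TZVP on geometries from B3LYP-D3(BJ)/def2-SVP in the gas phase, and a barrier is counted from the minimum at the reactant end of the path. The calculation gives a barrier in electronic energy with zero-point energy above the minimum at the reactant end of the path at ωB97M-V/def2-TZVP//B3LYP-D3(BJ)/def2-SVP in the gas phase that comes to 30.6 kcal/mol. For the end of the step it has a 2.1 kcal/mol reaction energy in electronic energy with zero-point energy between the minima at the two ends of the path at ωB97M-V/def2-TZVP//B3LYP-D3(BJ)/def2-SVP in the gas phase.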